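The azide `[N-:2]=[N+:9]=[N:7]c1ccc(F)cc1` carries a para-fluorophenyl ring on N7, with N9 in the middle of the azide chain and N2 at its free end. The alkyne `[CH:1]#[C:8]CC` has a hydrogen on C1 and an ethyl group on C8. The reaction as drawn is `Fc1ccc([N:7]=[N+:9]=[N-:2])cc1.CC[C:8]#[CH:1]>>CC[c:8]1[n:2][n:9][n:7](-c2ccc(F)cc2)[cH:1]1`. As drawn, from left to right, this step is a 1,3-dipolar cycloaddition of an azide to an alkyne. Two bonds form, N7-C1 and N2-C8. The product `CCc1cn(-c2ccc(F)cc2)nn1` holds a five-membered ring of three nitrogens and two carbons.

From the structures one would expect the ethyl group to give the alkyne no conjugative activation. The forecaster reasoned that neither partner was strongly polarized, and it expected a barrier set by bond reorganization alone. The step should release energy, since two pi bonds would be traded for two new sigma bonds and a triazole ring would be created.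

The setting, unless another is named: electronic energy, ωB97M-V/def2-TZVP//B3LYP-D3(BJ)/def2-SVP, the gas phase, with a barrier measured from the separated molecules. The calculation gives the step a barrier of 20.3 kcal/mol at ωB97M-V/def2-TZVP//B3LYP-D3(BJ)/def2-SVP in the gas phase, in electronic energy, above the separated molecules. The blind forecast of 24.0 kcal/mol for the barrier in electronic energy above the separated molecules at ωB97M-V/def2-TZVP//B3LYP-D3(BJ)/def2-SVP in the gas phase turned out 3.7 kcal/mol too high.

The next kind of energy brings a barrier of 20.9 kcal/mol at ωB97M-V/def2-TZVP//B3LYP-D3(BJ)/def2-SVP in the gas phase, in electronic energy with zero-point energy, above the separated molecules. At B3LYP-D3(BJ)/def2-SVP in the gas phase, electronic energy with zero-point energy in place of electronic energy moves the barrier, counted from the separated molecules, by 0.6 kcal/mol: the two values count as about the same. The step then shows a barrier of 20.6 kcal/mol at ωB97M-V/def2-TZVP//B3LYP-D3(BJ)/def2-SVP in the gas phase, in enthalpy, above the separated molecules. At B3LYP-D3(BJ)/def2-SVP in the gas phase, enthalpy in place of electronic energy moves the barrier, counted from the separated molecules, by 0.3 kcal/mol: the two values count as about the same. Moving on to free energy, the computed value is a barrier of 32.3 kcal/mol at ωB97M-V/def2-TZVP//B3LYP-D3(BJ)/def2-SVP in the gas phase, in free energy (harmonic, 1 atm), above the separated molecules. At B3LYP-D3(BJ)/def2-SVP in the gas phase, free energy (harmonic, 1 atm) in place of electronic energy raises the barrier, counted from the separated molecules, by 12.0 kcal/mol. A separate treatment of the low modes leads to a barrier of 33.6 kcal/mol at ωB97M-V/def2-TZVP//B3LYP-D3(BJ)/def2-SVP in the gas phase, in free energy (low modes after Grimme, 1 atm), above the separated molecules. At B3LYP-D3(BJ)/def2-SVP in the gas phase, free energy (low modes after Grimme, 1 atm) in place of electronic energy raises the barrier, counted from the separated molecules, by 13.3 kcal/mol.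

A standard state is the reference pressure or concentration to which the free energy of each dissolved species is referred. The change of standard state yields a barrier of 30.4 kcal/mol at ωB97M-V/def2-TZVP//B3LYP-D3(BJ)/def2-SVP in the gas phase, in free energy (harmonic, 1 M), above the separated molecules. With the low modes treated as above, the same change yields a barrier of 31.7 kcal/mol at ωB97M-V/def2-TZVP//B3LYP-D3(BJ)/def2-SVP in the gas phase, in free energy (low modes after Grimme, 1 M), above the separated molecules.

The count can also begin at the complex that the two partners form. From that zero the calculation reports a barrier of 24.2 kcal/mol at ωB97M-V/def2-TZVP//B3LYP-D3(BJ)/def2-SVP in the gas phase, in electronic energy, above the complex of the two partners. The same zero gives a barrier of 26.5 kcal/mol at ωB97M-V/def2-TZVP//B3LYP-D3(BJ)/def2-SVP in the gas phase, in free energy (harmonic, 1 atm), above the complex of the two partners. The distance between the two zeros can also be stated directly. Counted from the complex of the two partners the barrier in electronic energy at B3LYP-D3(BJ)/def2-SVP in the gas phase is 5.4 kcal/mol higher than counted from the separated molecules. The depth of the complex is no sharp number here: in a double-zeta basis close partners borrow each other's basis functions, and that lowers both the complex and the transition state by a few kcal/mol against the separated molecules.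

What remains is where the step leads. The geometry level has a -65.5 kcal/mol reaction energy at B3LYP-D3(BJ)/def2-SVP in the gas phase, in electronic energy, between the minima at the two ends of the path. The step shows a -67.6 kcal/mol reaction energy at ωB97M-V/def2-TZVP//B3LYP-D3(BJ)/def2-SVP in the gas phase, in electronic energy, between the minima at the two ends of the path. The calculation also finds a -71.6 kcal/mol reaction energy at ωB97M-V/def2-TZVP//B3LYP-D3(BJ)/def2-SVP in the gas phase, in electronic energy, between the separate, relaxed molecules of the two sides. The blind forecast of -62.0 kcal/mol for the reaction energy in electronic energy between the separate, relaxed molecules of the two sides at ωB97M-V/def2-TZVP//B3LYP-D3(BJ)/def2-SVP in the gas phase turned out 9.6 kcal/mol too high.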